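`Fc1ccc([C:1]#[N+:3][O-:5])cc1.CS[C:9]#[CH:4]>>CS[c:9]1[c:1](-c2ccc(F)cc2)[n:3][o:5][cH:4]1`

`Fc1ccc([C:1]#[N+:3][O-:5])cc1.FC(F)(F)[C:9]#[CH:4]>>Fc1ccc(-[c:1]2[n:3][o:5][cH:4][c:9]2C(F)(F)F)cc1`

Each of the two reactions drawn here, read from left to right, is a 1,3-dipolar cycloaddition of a nitrile oxide to an alkyne.

The single change between the two structures is the group on C9: the methylthio member carries a methylthio group there, bound through sulfur, and the trifluoromethyl member carries a trifluoromethyl group, bound through its carbon. Everything else is shared. The first partner in both reactions is para-fluorophenyl nitrile oxide, a chain of C1, N3 and O5 with the aryl ring on C1. A triple bond joins C1 and N3, N3 has a formal positive charge and O5 a formal negative charge. The second partner in each reaction is a terminal alkyne: a triple bond joins C9 and C4, and C4 bears a hydrogen. Two bonds form in both reactions, C1-C9 and O5-C4, and the drawing shows no bond breaking outright. C9 is one of the atoms that gains a bond, so the changed group stands directly on a reacting atom. Each product contains a five-membered ring, an isoxazole, that runs C1, N3, O5, C4, C9 and carries no formal charges. On this ring, C1 bears the para-fluorophenyl ring, the neighbouring C9 bears the changed group and C4 keeps its hydrogen.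

A barrier means, for both members, the height above the separated molecules; the energies at both levels rest on the geometries optimised at B3LYP-D3(BJ)/def2-SVP; the kind of energy and the medium stay the same throughout: electronic energy, in the gas phase; two barriers that lie 1.0 kcal/mol or less apart count as too close to call. At B3LYP-D3(BJ)/def2-SVP, the methylthio member has a barrier of 9.5 kcal/mol and the trifluoromethyl member one of 6.7 kcal/mol: the trifluoromethyl member has the lower barrier, by 2.8 kcal/mol. At ωB97M-V/def2-TZVP the barrier is 13.3 kcal/mol for the methylthio member and 10.5 kcal/mol for the trifluoromethyl member; between the two lies a gap of 2.8 kcal/mol, the trifluoromethyl member being the lower. With the change of level the methylthio member's barrier moves by +3.8 kcal/mol and the trifluoromethyl member's by +3.8 kcal/mol; the gap, the trifluoromethyl member's barrier less the methylthio member's, stays at -2.8 kcal/mol: unchanged to the tenth. Taking the counted pairs of the class together, 182 pairs of 139 reactions, a barrier's move has a median size of 4.2 kcal/mol, a gap's move one of 0.3 kcal/mol, and eight of ten gaps move by no more than 0.8 kcal/mol; where the gap is called at B3LYP-D3(BJ)/def2-SVP, in 99 pairs, the order holds at ωB97M-V/def2-TZVP in 88, turns in none and is too close to call in 11; this pair is among those counted. Should a further pair of this class come up, what the gap is at B3LYP-D3(BJ)/def2-SVP serves as the estimate at ωB97M-V/def2-TZVP, and eight of ten stay within 0.8 kcal/mol of that; a barrier by itself moves by 4.2 kcal/mol in the median, at least twice as far as a gap (0.3 kcal/mol); these numbers are on the change of level alone, not on how true either level is. With 0.0 kcal/mol, the move of this pair's gap lies within the allowance of 0.8 kcal/mol; the trifluoromethyl member has the lower barrier at B3LYP-D3(BJ)/def2-SVP and at ωB97M-V/def2-TZVP alike: the order holds.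

How often such an estimate holds was counted on some computed cases of the class; for further cases it may hold less often.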